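How high is the barrier of `Br[C:4]([CH:5]=[CH2:7])=[CH2:6].C1COC([CH:2]=[O:1])O1>>Br[C:4]1=[CH:5][CH2:7][C@@H:2](C2OCCO2)[O:1][CH2:6]1`, and how far does that number differ from level to level?

The bonds change in a ring of six atoms: at the saddle point the reacting atoms C7, C2, O1, C6, C4 and C5 form that ring, and its shape is exo. Let us walk round these atoms on the drawn structures. The diene `[CH2:7]=[CH:5][C:4](=[CH2:6])Br` has its two methylene ends at C6 and C7, and its bromine on C4. The other partner, `[O:1]=[CH:2]C1OCCO1`, brings the carbonyl carbon C2 and its oxygen O1. Two bonds form: C7-C2 joins carbon to carbon, and C6-O1 joins carbon to oxygen. C2-O1, C7-C5 and C4-C6 each drop to a single bond, and C5-C4 rises to a double bond. The ring with the two oxygens stays on C2, and the bromine stays on C4.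

The step drawn here, read from left to right, is a hetero-Diels-Alder reaction of a diene with a heterodienophile.

Two questions are open. How high does the saddle point stand above the separated molecules? And how far do the barrier and the reaction energy differ from one level to another? The saddle point and the minima on both sides were optimised at B3LYP-D3(BJ)/def2-SVP, and every other level here is a single point on those structures. Energies are given in electronic energy at B3LYP-D3(BJ)/def2-SVP in the gas phase and a barrier is counted from the separated molecules, unless something else is named.

For the geometry's own level, the calculation arrives at a barrier that comes to 14.4 kcal/mol in electronic energy above the separated molecules at B3LYP-D3(BJ)/def2-SVP in the gas phase. The step as a whole carries a -33.9 kcal/mol reaction energy in electronic energy between the separate, relaxed molecules of the two sides at B3LYP-D3(BJ)/def2-SVP in the gas phase.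

The next two levels keep the functional and change the basis set. The first of these single points brings a barrier that comes to 13.5 kcal/mol in electronic energy above the separated molecules at B3LYP-D3(BJ)/6-31G(d)//B3LYP-D3(BJ)/def2-SVP in the gas phase. Over the whole step it has a -33.4 kcal/mol reaction energy in electronic energy between the separate, relaxed molecules of the two sides at B3LYP-D3(BJ)/6-31G(d)//B3LYP-D3(BJ)/def2-SVP in the gas phase. Set against B3LYP-D3(BJ)/def2-SVP, B3LYP-D3(BJ)/6-31G(d)//B3LYP-D3(BJ)/def2-SVP moves the barrier, counted from the separated molecules, by 0.9 kcal/mol: the two values count as about the same; both barriers are in electronic energy in the gas phase.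

The second single point comes out with a barrier that comes to 19.2 kcal/mol in electronic energy above the separated molecules at B3LYP-D3(BJ)/def2-TZVP//B3LYP-D3(BJ)/def2-SVP in the gas phase. For the whole step it carries a -25.9 kcal/mol reaction energy in electronic energy between the separate, relaxed molecules of the two sides at B3LYP-D3(BJ)/def2-TZVP//B3LYP-D3(BJ)/def2-SVP in the gas phase. Set against B3LYP-D3(BJ)/def2-SVP, B3LYP-D3(BJ)/def2-TZVP//B3LYP-D3(BJ)/def2-SVP raises the barrier, counted from the separated molecules, by 4.8 kcal/mol; both barriers are in electronic energy in the gas phase.

Two levels remain, and each has a functional of its own. One of them brings a barrier that comes to 16.3 kcal/mol in electronic energy above the separated molecules at M06-2X/6-31G(d)//B3LYP-D3(BJ)/def2-SVP in the gas phase. Beside that barrier stands a -40.2 kcal/mol reaction energy in electronic energy between the separate, relaxed molecules of the two sides at M06-2X/6-31G(d)//B3LYP-D3(BJ)/def2-SVP in the gas phase. Set against B3LYP-D3(BJ)/def2-SVP, M06-2X/6-31G(d)//B3LYP-D3(BJ)/def2-SVP raises the barrier, counted from the separated molecules, by 1.9 kcal/mol; both barriers are in electronic energy in the gas phase.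

The last level arrives at a barrier that comes to 12.7 kcal/mol in electronic energy above the separated molecules at PBE0-D3(BJ)/def2-SVP//B3LYP-D3(BJ)/def2-SVP in the gas phase. Over the whole step it has a -42.6 kcal/mol reaction energy in electronic energy between the separate, relaxed molecules of the two sides at PBE0-D3(BJ)/def2-SVP//B3LYP-D3(BJ)/def2-SVP in the gas phase. Set against B3LYP-D3(BJ)/def2-SVP, PBE0-D3(BJ)/def2-SVP//B3LYP-D3(BJ)/def2-SVP lowers the barrier, counted from the separated molecules, by 1.7 kcal/mol; both barriers are in electronic energy in the gas phase. Outside that comparison, ωB97M-V/def2-TZVP, which benchmarks usually find more accurate, gives this step a barrier of 20.9 kcal/mol and a reaction energy of -33.4 kcal/mol on the same geometries.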